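How do `CC=C=O` and `O=CCC(F)F` turn into `C[C@@H]1C(=O)O[C@@H]1CC(F)F`, and where on the way does the top of the climb lie?

Good question; let us start with what the drawings tell you. In `C[CH:5]=[C:9]=O`, C5 carries a methyl group and one hydrogen and is double-bonded to C9. C9 is the central carbon of that chain, and it also holds a double bond to its own oxygen. In `FC(F)C[CH:7]=[O:2]`, C7 is the aldehyde carbon, double-bonded to O2. It carries one hydrogen and a methylene group, and that methylene leads on to a carbon bearing two fluorine atoms.

Now read the product, `C[C@@H:5]1[C:9](=O)[O:2][C@@H:7]1CC(F)F`. It contains a ring of four atoms. Two bonds form: C5-C7 joins a carbon of one partner to the aldehyde carbon, and C9-O2 joins the central carbon to the aldehyde oxygen. C5-C9 drops to a single bond, and C7-O2 drops to a single bond. The methyl group stays on C5, the fluorinated side chain stays on C7, and C9 keeps its double bond to the other oxygen.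

That leaves some open questions. Where along the path does the transition state lie? How high is it? Do the two new bonds change together, or one after the other?

To answer these, we need to fix our terms. The level is B3LYP-D3(BJ)/def2-SVP in the gas phase and the energies are given in electronic energy, unless something else is named; a barrier is counted from the complex of the two partners. Bond orders are Wiberg bond orders in the IAO basis.

Take the two pairs of atoms that must become bonded, C5 with C7 and C9 with O2, and see where the computed path has them. 2% into the stretch of the path in which the bonds change, the electronic energy at B3LYP-D3(BJ)/def2-SVP in the gas phase stands at 13.4 kcal/mol above the complex of the two partners; C5-C7 is 2.54 Å long (bond order 0.07), C9-O2 is 2.31 Å long (0.06).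

Next, turn to the transition state. The transition state lies at 31% of the stretch of the path in which the bonds change, and judged by how far the bond changes have come, the transition state is early. The calculation places this saddle point at a 24.7 kcal/mol barrier in electronic energy above the complex of the two partners at B3LYP-D3(BJ)/def2-SVP in the gas phase; right beside it stands a 26.7 kcal/mol barrier in electronic energy above the complex of the two partners at ωB97M-V/def2-TZVP//B3LYP-D3(BJ)/def2-SVP in the gas phase.

How do the two new bonds compare at this saddle point? C9-O2 and C5-C7 are about equally far along at the transition state. Taking each bond on its own, C5-C7 is half changed at 41% of the stretch of the path in which the bonds change, while C9-O2 is half changed at 39% of that stretch.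

How many stages does the path have? The path has a single stage.

Past the transition state, look once more at the same pair of new bonds, now on the product side of the path. 75% into the stretch of the path in which the bonds change, the electronic energy at B3LYP-D3(BJ)/def2-SVP in the gas phase stands at 2.8 kcal/mol below the complex of the two partners; C5-C7 is 1.73 Å long (bond order 0.87), C9-O2 is 1.41 Å long (0.93).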